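The step, with labels on its reacting atoms, is `CC(C)Oc1ccc[n:4]c1.C[C:2](=[O:3])[O:5][OH:9]>>CC(C)Oc1ccc[n+:4]([O-:9])c1.C[C:2]([OH:3])=[O:5]`. The step drawn here, read from left to right, is an oxidation of a pyridine at nitrogen to its N-oxide by a peracid. N4 is the one nitrogen of a six-membered ring whose other five members are carbons. It carries no hydrogen and no substituent, and its two neighbours in the ring are carbons bearing hydrogen. The isopropoxy group stands on the ring carbon one atom removed from N4, with one of those two neighbours between them. The other molecule is peracetic acid. In it, C2 bears a methyl group, is double-bonded to O3 and is single-bonded to O5; O5 is bonded to O9, and O9 bears H9. O9 is the atom common to both bonds that break, and O3 and O5 both sit on C2. N4-O9 forms and O9-O5 breaks: O9 passes from O5 to N4. O9-H9 breaks and H9-O3 forms: H9 passes from O9 to O3. On the acid side, C2-O3 drops to a single bond and O5-C2 rises to a double bond, giving acetic acid with O3 as its hydroxyl oxygen and O5 as its carbonyl oxygen. In the other product, N4 bears a formal positive charge and O9, bonded to N4 alone, a formal negative charge. As its zero a barrier has the separated molecules; every structure stays as optimised in the gas phase; a solvent model changes the energy alone; the level is B3LYP-D3(BJ)/def2-SVP throughout, and the kind of energy is electronic. This step has a barrier of 6.6 kcal/mol in a conductor-like polarizable continuum model of acetonitrile and one of 8.0 kcal/mol in the SMD (solvation model based on density) continuum model of acetonitrile: a change of +1.4 kcal/mol. Looking at all 55 counted steps of this class, the median of the shifts is +1.4 kcal/mol, and +0.9 kcal/mol to +1.7 kcal/mol is the span of eight in ten; this step is one of the counted; it lies within that span. As for a further step of this class, add 1.4 kcal/mol to the value in the conductor-like model of acetonitrile, and the result estimates that step's barrier in the SMD model of acetonitrile, in most cases within 0.5 kcal/mol, the span's greatest distance from the median; the margin takes up the spread of the shift: how near a continuum model comes to a real solvent is another matter. Put to this step, the rule gives 6.6 kcal/mol plus 1.4 kcal/mol, or 8.0 kcal/mol: to the tenth the barrier computed in the SMD model of acetonitrile; without the 1.4 kcal/mol of the rule the gap is 1.4 kcal/mol.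

How often such an estimate holds was counted on some computed cases of the class; for further cases it may hold less often.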